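`C[C:2](C)=[S+:7][O-:5].CC(=O)OCC[C:6]#[CH:3]`

Two methyl groups sit on C2, and C2 is double-bonded to S7. S7 carries the positive charge and bears O5, which carries the negative charge. So the sulfine brings a carbon end and an oxygen end, with S7 between them. The alkyne has a hydrogen on C3, its terminal carbon. C6, the inner alkyne carbon, bears a chain of two methylene groups that leads to the oxygen of an ester group. No bond of the ester group changes as drawn. Written with these labels, the step is `C[C:2](C)=[S+:7][O-:5].CC(=O)OCC[C:6]#[CH:3]>>CC(=O)OCC[C:6]1=[CH:3][O:5][S:7][C:2]1(C)C`.

As drawn, from left to right, this step is a 1,3-dipolar cycloaddition of a sulfine (a thiocarbonyl oxide) to an alkyne.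

Comparing the two sides, two bonds form: C2-C6 and O5-C3. C2-S7 drops to a single bond. C6-C3 is drawn triple on the left and double on the right. S7 keeps both its neighbours, C2 and O5, and the formal charges on S7 and O5 are gone from the drawing on the right. The product holds a ring of five atoms.

The numbers that come next need their terms. Unless something else is named, an energy here is an electronic energy at B3LYP-D3(BJ)/def2-SVP in the gas phase and a barrier is counted from the complex of the two partners. By bond order is meant the Wiberg bond order in the IAO basis.

Where do C2, C6, O5 and C3 stand near the start of the stretch in which these bonds change, and what is the energy there? The point at 3% of the stretch of the path in which the bonds change has an electronic energy at B3LYP-D3(BJ)/def2-SVP in the gas phase of 16.0 kcal/mol above the complex of the two partners, with 2.72 Å for C2-C6 (bond order 0.05), 2.44 Å for O5-C3 (0.07).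

At the transition state, C2, S7, O5, C3 and C6 form a ring of five atoms. Where does the transition state lie? The transition state comes at 40% of the stretch of the path in which the bonds change. The two forming bonds have made 32% of their change in bond order at the transition state, on average: by that measure (under 40% early, over 60% late) it is early; where it lies on the way, in per cent of the stretch, is another measure. Along the path the bonds change in one stage.

How high does the transition state stand? The calculation gives a 26.2 kcal/mol barrier above the complex of the two partners, in electronic energy at B3LYP-D3(BJ)/def2-SVP in the gas phase. Beside it stands a 32.7 kcal/mol barrier above the complex of the two partners, in electronic energy at ωB97M-V/def2-TZVP//B3LYP-D3(BJ)/def2-SVP in the gas phase.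

Now the two forming bonds again, C2-C6 and O5-C3. How long are they toward the far end of the stretch, and what energy goes with them? The point at 99% of the stretch of the path in which the bonds change has an electronic energy at B3LYP-D3(BJ)/def2-SVP in the gas phase of 29.3 kcal/mol below the complex of the two partners, with 1.66 Å for C2-C6 (bond order 0.92), 1.41 Å for O5-C3 (1.02).

The path goes on beyond the point at 99% of that stretch: the energy there is still 17.0 kcal/mol above the minimum at the product end of the path. The calculation finds a reaction energy of -46.3 kcal/mol between the minima at the two ends of the path, in electronic energy at B3LYP-D3(BJ)/def2-SVP in the gas phase. Oxidised sulfur needs a larger basis than def2-SVP. For steps of this kind the more reliable ωB97M-V/def2-TZVP puts the reaction energy about 8 kcal/mol higher than B3LYP-D3(BJ)/def2-SVP does, which would make it about -38 kcal/mol for this step.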